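`CC(C)(C)[N+:6](=[CH2:4])[O-:8].C[C:7]#[CH:1]>>CC(C)(C)[N:6]1[CH2:4][C:7](C)=[CH:1][O:8]1`

`CC(C)(C)[N+:6](=[CH2:4])[O-:8].CO[C:7]#[CH:1]>>CO[C:7]1=[CH:1][O:8][N:6](C(C)(C)C)[CH2:4]1`

Taken from left to right as drawn, each of the two reactions is a 1,3-dipolar cycloaddition of a nitrone to an alkyne.

The same nitrone stands on the left-hand side of the methyl member and of the methoxy member: a tert-butyl group on N6, a double bond C4-N6, a positive formal charge on N6 and a negative one on O8. Beside it stands a terminal alkyne with the triple bond C7-C1, and C1 carries a hydrogen. The right-hand side of each member is one neutral molecule with a five-membered ring, its atoms in the sequence N6, C4, C7, C1, O8. That ring holds two bonds absent from the left-hand side, C4-C7 and O8-C1, each a new bond between the two molecules on the left. C4-N6 drops to a single bond, C7-C1 is a double bond on the right-hand side, and the formal charges on N6 and O8 are gone. No pair of atoms bonded on the left-hand side stands unbonded on the right-hand side. The one group changed is the substituent on C7: a methyl group in the methyl member, a methoxy group, bonded through its oxygen, in the methoxy member. On both sides of each reaction that group sits directly on C7, an atom whose bonds change.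

Two reaction energies within 1.0 kcal/mol of each other are too close to call; otherwise the more negative one is named as the lower; the structures of reactants and products were optimised once, at B3LYP-D3(BJ)/def2-SVP, and both levels use them; either member's reaction energy is a difference between the separate, relaxed molecules of the two sides: right-hand side less left-hand side; what is compared throughout is the electronic reaction energy in the gas phase.

The reaction energies at B3LYP/def2-SVP are -41.4 kcal/mol (the methyl member) and -47.2 kcal/mol (the methoxy member): a difference of 5.8 kcal/mol, and the methoxy member lies lower.

The methyl member has a reaction energy of -47.1 kcal/mol at B3LYP-D3(BJ)/def2-SVP, the methoxy member one of -52.7 kcal/mol: the methoxy member is lower in reaction energy by 5.6 kcal/mol.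

On paper, the methoxy member's reaction forwards and the methyl member's backwards add up to an exchange, whose energy is the methoxy member's reaction energy less the methyl member's.

On going from B3LYP/def2-SVP to B3LYP-D3(BJ)/def2-SVP the reaction energy of the methyl member shifts by -5.7 kcal/mol, the one of the methoxy member by -5.5 kcal/mol; that takes the difference from -5.8 kcal/mol to -5.6 kcal/mol: a change of 0.2 kcal/mol.

The count for this class covers 482 pairs built from 461 reactions: 0.6 kcal/mol is the median size of a difference's change, 6.6 kcal/mol that of a reaction energy's shift; in eight pairs out of ten the change is 1.2 kcal/mol or less; a lower member is named at B3LYP/def2-SVP in 345 pairs; at B3LYP-D3(BJ)/def2-SVP that member stays lower in 291, gives way in 1, and the call is too close in 53; the pairs counted for the class include this pair.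

On a further pair from this class, take the difference as it stands at B3LYP/def2-SVP and use that value at B3LYP-D3(BJ)/def2-SVP: eight pairs out of ten stay within 1.2 kcal/mol; the ranking is kept in 291 of 345 ranked pairs; one reaction energy alone shifts by 6.6 kcal/mol in the median, at least double the 0.6 kcal/mol of a difference; the counts compare one setting with the other and give no verdict on either level.

The rule, applied to this pair, misses by 0.2 kcal/mol, within the 1.2 kcal/mol allowed; the ranking is the same both times: the methoxy member lies lower at B3LYP/def2-SVP and at B3LYP-D3(BJ)/def2-SVP.

How often such an estimate holds was counted on some computed cases of the class; for further cases it may hold less often.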